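`Clc1ccccc1[C@@:2]12[CH:11]=[CH:5][C@@H:8]([CH:4]=[CH:9]1)[CH2:6][CH2:10]2`

Question: which bonds change in the reaction below, between which labelled atoms, and what barrier does the step carry?

At the reacting atoms as drawn, C2 bears a chlorophenyl ring, with the chlorine on the ring carbon next to the one bonded to C2, and C8 bears one hydrogen: `Clc1ccccc1[C@@:2]12[CH:11]=[CH:5][C@@H:8]([CH:4]=[CH:9]1)[CH2:6][CH2:10]2>>Clc1ccccc1-[c:2]1[cH:11][cH:5][cH:8][cH:4][cH:9]1.[CH2:6]=[CH2:10]`. The step drawn here, read from left to right, is a retro-Diels-Alder loss of an alkene from a bicyclooctadiene to an arene.

C2 and C8 are the two bridgeheads of the reactant, and three bridges of two carbons each join them. One bridge runs through C11 and C5, a second through C9 and C4, and each of these four carbons bears one hydrogen and stands in a drawn double bond. The third bridge runs through C10 and C6, two methylene carbons, with C10 bonded to C2 and C6 bonded to C8. C2 bears no hydrogen: its four neighbours are the chlorophenyl ring, C11, C9 and C10. No atom carries a formal charge on either side of the arrow.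

Two bonds break, C2-C10 and C8-C6, and the methylene bridge leaves as one piece. C6-C10, a single bond in the reactant, rises to a double bond, which makes that fragment ethene. In the remaining ring, the drawn single bonds C2-C11, C2-C9, C5-C8 and C8-C4 gain double-bond character, while C11-C5 and C4-C9 drop from drawn double bonds to arene ring bonds. No new connection between atoms arises in this step. The chlorophenyl ring and its bond to C2 appear on neither list of change. New in the product is a benzene ring, in which C2 bears the chlorophenyl ring and stands opposite C8, which bears its hydrogen.

Both barriers are electronic energies in the gas phase, counted from the reactant at its lowest located minimum, on geometries from B3LYP-D3(BJ)/def2-SVP. At B3LYP-D3(BJ)/def2-SVP this step's barrier is 29.0 kcal/mol, at ωB97M-V/def2-TZVP 35.8 kcal/mol: a move by +6.8 kcal/mol. Of its class 78 steps are computed alike: for them that move has a median of +6.8 kcal/mol, and eight of ten lie between +6.0 kcal/mol and +8.0 kcal/mol: this step lies inside that span. Add the class's median to a barrier at B3LYP-D3(BJ)/def2-SVP: in eight of ten or more of these steps the sum lay within 1.2 kcal/mol of the barrier at ωB97M-V/def2-TZVP; on a next step of the class allow for as much. Held against this step: the sum, 35.8 kcal/mol, lies 0.0 kcal/mol from the barrier at ωB97M-V/def2-TZVP, 35.8 kcal/mol: inside the allowance.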